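Read from the drawing, the reactant `F[C:8]1=[CH:11][CH2:10][CH:3]=[CH:7][CH2:5]1` is a six-membered carbon ring with one substituent, a fluorine atom on C8. C8 is one end of a ring double bond, the one between C8 and C11, and the second double bond of the ring joins C3 and C7. The two saturated ring carbons stand between these double bonds. C5 bears H5 and is bonded to C8 and C7; C10 bears H10 and is bonded to C11 and C3. Two ring atoms separate C5 from C10 on either side of the ring. The fluorine thus stands directly next to one reacting carbon, C5, while C11 lies between its carbon and the other reacting carbon, C10. Each of C5 and C10 also carries a second hydrogen, and the drawn product keeps both of these.

The step drawn here, read from left to right, is a loss of dihydrogen from a cyclohexa-1,4-diene to an arene.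

The products as drawn are the arene `F[c:8]1[cH:11][cH:10][cH:3][cH:7][cH:5]1` and dihydrogen `[H][H]`. H10-H5 forms, and H10-C10 and C5-H5 break. Around the ring, C10-C11, C10-C3, C8-C5 and C5-C7 gain double-bond character, while C11-C8 and C7-C3 lose double-bond character. No ring bond breaks, and the bond to fluorine stays off the list of bonds that change.

What would one anticipate from these structures alone? The forecaster reasoned that six electrons would move in a cycle. It expected C5-H5 and H10-C10 to lengthen as H10-H5 forms. That should give one transition state with no intermediate. The forecaster thought the fluorine on C8 offered no site for a stepwise ionic or radical alternative. It concluded that the two cleavages should stay essentially synchronous on a path of a single stage. On the cost of the step, the forecaster reasoned that the price would lie in bringing the two hydrogens to bonding distance while both were still partly attached. It expected the gain from the new ring to be realised only late. The forecaster argued that this gain would be largely offset by trading C5-H5 and H10-C10 for H10-H5. The transition state should then sit roughly midway between the reactant and product geometries.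

The path itself can now be followed from its reactant end. What follows is electronic energy at B3LYP-D3(BJ)/def2-SVP in the gas phase wherever nothing else is named, with each barrier counted from the minimum at the reactant end of the path. By bond order is meant the Wiberg bond order in the IAO basis, by charge the IAO charge.

Where does the transition state lie? The transition state lies at 35% of the stretch of the path in which the bonds change. Concerning its position, the blind forecast that the transition state would be central holds: judged by how far the bond changes have come, the transition state is central.

In the structure at that saddle point, the bonds to look at are the three that involve H5 and H10. 35% into the stretch of the path in which the bonds change, the electronic energy at B3LYP-D3(BJ)/def2-SVP in the gas phase stands at 50.2 kcal/mol above the minimum at the reactant end of the path; H10-H5 is 1.04 Å long (bond order 0.42), H10-C10 is 1.50 Å long (0.47), C5-H5 is 1.50 Å long (0.46).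

How high does the climb to this structure reach? The calculation gives a barrier of 50.2 kcal/mol in electronic energy above the minimum at the reactant end of the path at B3LYP-D3(BJ)/def2-SVP in the gas phase. Beside it stands a barrier of 53.7 kcal/mol in electronic energy above the minimum at the reactant end of the path at ωB97M-V/def2-TZVP//B3LYP-D3(BJ)/def2-SVP in the gas phase. On the height of the climb, the blind forecast of 44.0 kcal/mol for the barrier in electronic energy above the minimum at the reactant end of the path at B3LYP-D3(BJ)/def2-SVP in the gas phase came out 6.2 kcal/mol too low.

The two breaking bonds can now be set against each other, at the saddle point to begin with. C5-H5 and H10-C10 are about equally far along at the transition state. A second measure comes from the stretch as a whole. C5-H5 is half changed at 35% of the stretch of the path in which the bonds change, and H10-C10 is half changed at 35% of that stretch. As for the sequence of these two bonds, the blind forecast that the two bonds would change together along the path holds: along the path C5-H5 and H10-C10 change together. The forecast that the path would run in one stage holds: the path runs in one stage.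

The next thing to look at is the same set of three bonds at a point past the saddle point, where the molecule has moved on along the stretch. 73% into the stretch of the path in which the bonds change, the electronic energy at B3LYP-D3(BJ)/def2-SVP in the gas phase stands at 34.8 kcal/mol above the minimum at the reactant end of the path; H10-H5 is 0.78 Å long (bond order 0.86), H10-C10 is 1.90 Å long (0.10), C5-H5 is 1.90 Å long (0.10). At 73% of that stretch the path is not yet at its end: the energy there lies 36.1 kcal/mol above the minimum at the product end of the path. The calculation finds a -1.3 kcal/mol reaction energy in electronic energy between the minima at the two ends of the path at B3LYP-D3(BJ)/def2-SVP in the gas phase.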